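`C[C:7]#[N+:3][O-:1].C[C:2]1=[CH:5]CCCC1=O`

Let us draw the ring in which everything happens, a ring of five atoms: O1, N3, C7, C2, C5, and back to O1. Three of these atoms come from one partner, `C[C:7]#[N+:3][O-:1]`, where C7 carries a methyl group and is drawn with a triple bond to N3, and N3 bears the formal positive charge next to the negative O1. The other two come from `C[C:2]1=[CH:5]CCCC1=O`, a six-membered ring ketone in which C2 carries a methyl group and sits next to the carbonyl carbon, while C5 carries a hydrogen and continues into the methylene chain.

Now we write the product next to them, `C[C:7]1=[N:3][O:1][C@H:5]2CCCC(=O)[C@@:2]12C`, and read off what has to happen. C7-C2 forms. O1-C5 forms. C7-N3 drops to a double bond, and C2-C5 drops to a single bond. C2 ends up bonded to four carbons, and C5 holds the oxygen.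

What do we want to know as we walk along the path? Where on it does the transition state lie? How far has each of the two new bonds come there, and does one of them run in front of the other? How high is the climb? And does the path pause anywhere between the two ends?

Two conventions go on the board. For the bonds, by bond order is meant the Wiberg bond order in the IAO basis. For the energies, the level is B3LYP-D3(BJ)/def2-SVP in the gas phase and the energies are given in electronic energy, unless something else is named; a barrier is counted from the complex of the two partners.

On the question of a pause, the path runs in one stage.

We go to the top of the profile and look at the two gaps, carbon to carbon and oxygen to carbon. In the calculation, 39% into the stretch of the path in which the bonds change, the electronic energy at B3LYP-D3(BJ)/def2-SVP in the gas phase stands at 16.6 kcal/mol above the complex of the two partners; C7-C2 is 2.24 Å long (bond order 0.27), O1-C5 is 2.15 Å long (0.29). As for the location, the transition state lies at 39% of the stretch of the path in which the bonds change, and judged by how far the bond changes have come, the transition state is early. Comparing the two new bonds at this geometry, O1-C5 and C7-C2 are about equally far along at the transition state.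

Where does each bond reach the midpoint of its own change? The computed path says that C7-C2 is half changed at 54% of the stretch of the path in which the bonds change, and O1-C5 is half changed at 54% of that stretch.

Next we look beyond those midpoints, on the product side, and again keep our eyes on the same two distances and on the energy. There, 73% into the stretch of the path in which the bonds change, the electronic energy at B3LYP-D3(BJ)/def2-SVP in the gas phase stands at 1.7 kcal/mol above the complex of the two partners; C7-C2 is 1.85 Å long (bond order 0.71), O1-C5 is 1.84 Å long (0.65).

That leaves the height of the climb. The path's own top corresponds to a barrier of 16.6 kcal/mol in electronic energy above the complex of the two partners at B3LYP-D3(BJ)/def2-SVP in the gas phase. On the same geometries, the second functional yields a barrier of 18.5 kcal/mol in electronic energy above the complex of the two partners at ωB97M-V/def2-TZVP//B3LYP-D3(BJ)/def2-SVP in the gas phase.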